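At the reactant end of the path, before any bond has started to change, nothing joins the two molecules of this scheme: `[cH:7]1[cH:11][n:5][n:9][cH:4][n:2]1.O=C(c1ccco1)[CH:8]=[CH2:3]>>O=C(c1ccco1)[C@@H:8]1[C@H:11]2[CH:7]=[N:2][C@H:4]([N:9]=[N:5]2)[CH2:3]1`. The step drawn here, read from left to right, is a Diels-Alder reaction of an azine with an alkene.

The azine `[cH:7]1[cH:11][n:5][n:9][cH:4][n:2]1` is a six-membered ring of three nitrogen and three carbon atoms. Going round it from C7, the atoms run C11, N5, N9, C4, N2 and back to C7. Each of the three ring carbons carries one hydrogen and no other group. N5 and N9 are neighbours, while N2 stands alone between C7 and C4. C11 and C4 are the reacting atoms of this ring, three bonds apart whichever way round one counts. C11 has N5 and C7 as its ring neighbours; C4 has two nitrogen neighbours, N9 and N2.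

The alkene `[CH2:3]=[CH:8]C(=O)c1ccco1` is a ketone. Its double bond runs between C8 and C3. C3 is a bare methylene end with no substituent. C8 bears one hydrogen and the carbonyl group, and the carbonyl carbon is attached in turn to a furan ring, at the ring carbon next to the furan oxygen. The carbonyl group therefore sits directly on a reacting atom, and the furan ring stands one atom beyond it. Neither group has a bond among those that change.

Two bonds form: C11-C8 and C4-C3. The carbon bearing the carbonyl group thus ends up on C11, and the methylene end on C4. In the alkene, C8-C3 drops to a single bond. In the azine, C7-C11 drops to a single bond, as do C11-N5, N9-C4 and C4-N2. N5-N9 rises to a double bond, and C7-N2 rises to a double bond. No bond breaks in this step.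

The product `O=C(c1ccco1)[C@H:8]1[CH2:3][C@@H:4]2[N:2]=[CH:7][C@H:11]1[N:5]=[N:9]2` has C11 and C4 as bridgeheads, each with one hydrogen, linked by three bridges of two atoms. One bridge is the C7 and N2 pair, one the N5 and N9 pair, and one the C8 and C3 pair, with the carbonyl group on C8. N5 and N9 both remain in this product. In the transition state of the step, the carbonyl group lies s-trans to the reacting C8-C3 double bond.

A bond's progress is the share made of its change in Wiberg bond order from end to end of the path; the energies, electronic, in the gas phase, at B3LYP-D3(BJ)/def2-SVP, count from the complex of the two partners. 22.0 kcal/mol up to the saddle point, -5.1 kcal/mol from end to end of the path. The saddle point has C11-C8 at 2.20 Å (bond order 0.36) and C4-C3 at 2.04 Å (bond order 0.45). The 210 steps of its class, computed alike, have a median of 42% for how far the two forming bonds have come at the saddle point, and eight of ten lie between 39% and 44%; here it is 43% on the mean: this step lies at the upper edge of that span, within a point of its end. Halved at the median of their reaction energies, -7.0 kcal/mol, these steps show a median of 41% at the saddle points of the more downhill half and of 43% in the other half: in this class the bonds have come less far at the saddle points of the more downhill steps; this step is of the less downhill half. Over 87 classes computed alike the classes' saddle points lie at a median of 27% in the most downhill third of the classes, by their median reaction energies (-107.9 kcal/mol to -31.5 kcal/mol), of 39% in the middle third and of 51% in the third at the uphill end (-9.5 kcal/mol to +39.7 kcal/mol); this step's class, at -7.0 kcal/mol, stands in the last third; for related steps textbooks know this direction, the more downhill the earlier the saddle point, as the Hammond postulate. Eight of ten or more of the steps of this step's class keep within 3 points of its median; allow for as much on a next step of the class; less far the more downhill that next step is. For steps of this kind the more reliable ωB97M-V/def2-TZVP puts the reaction energy about 6 kcal/mol lower than B3LYP-D3(BJ)/def2-SVP does, which would make it about -11 kcal/mol for this step. At ωB97M-V/def2-TZVP the median reaction energy for this step's class would be about -13 kcal/mol in place of -7.0 kcal/mol.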